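We begin at the reactant end of the path, on the left of the arrow in this reaction: `CC(=O)[N-:2]/[N+:7](C)=[N:8]/C.FC(F)(F)[C:4]#[C:5]C(F)(F)F>>CC(=O)[N:2]1[N:7](C)[N:8](C)[C:4](C(F)(F)F)=[C:5]1C(F)(F)F`. Let us take the two partners one at a time, reading only what the board shows. The first partner, `C/[N:8]=[N+:7](\C)[N-:2]C(C)=O`, is a chain of three nitrogens. N2 carries the acetyl group and the formal negative charge, N7 carries a methyl group and the formal positive charge, and N8 carries the other methyl group and is double-bonded to N7. The second partner, `FC(F)(F)[C:4]#[C:5]C(F)(F)F`, is an alkyne with a trifluoromethyl group on each of C4 and C5.

The step drawn here, read from left to right, is a 1,3-dipolar cycloaddition of an azimine to an alkyne.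

Now we look across the arrow. The right side holds `CC(=O)[N:2]1[C:5](C(F)(F)F)=[C:4](C(F)(F)F)[N:8](C)[N:7]1C`, a ring of five atoms: N2, N7, N8, C4 and C5. N2 still carries its acetyl group, N7 and N8 still carry their methyl groups, and C4 and C5 still carry their trifluoromethyl groups. The formal charges of the left side are gone. N8-C4 and N2-C5 are the two new bonds. N8-N7 drops to a single bond. C4-C5 is a triple bond on the left of the arrow and a double bond on the right.

Before we walk along the path, we settle what our numbers mean. For the energies, barriers are counted from the complex of the two partners; unless something else is named they are given in electronic energy, in the gas phase, at B3LYP-D3(BJ)/def2-SVP. As for the bonds, the charges are IAO charges and the bond orders are of Wiberg's kind, in the IAO basis.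

The atoms to watch are N8 and C4, and then N2 and C5. 25% into the stretch of the path in which the bonds change, the electronic energy at B3LYP-D3(BJ)/def2-SVP in the gas phase stands at 7.4 kcal/mol above the complex of the two partners; N8-C4 is 2.48 Å long (bond order 0.12), N2-C5 is 2.44 Å long (0.13).

Where does the transition state lie? The transition state comes at 54% of the stretch of the path in which the bonds change. That saddle point carries a barrier of 9.7 kcal/mol in electronic energy above the complex of the two partners at B3LYP-D3(BJ)/def2-SVP in the gas phase. Right beside it we place a barrier of 13.8 kcal/mol in electronic energy above the complex of the two partners at ωB97M-V/def2-TZVP//B3LYP-D3(BJ)/def2-SVP in the gas phase. Judged by how far the bond changes have come, the transition state is early.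

In how many stages do the bonds change? Along the path the bonds change in one stage.

Do N8-C4 and N2-C5 change together or one after the other? N2-C5 and N8-C4 are about equally far along at the transition state. Along the whole stretch, N8-C4 reaches half of its change at 70% of the stretch of the path in which the bonds change, and N2-C5 reaches half of its change at 71% of that stretch.

We go on to the far edge of that stretch and read N8, C4, N2 and C5 once more. 100% into the stretch of the path in which the bonds change, the electronic energy at B3LYP-D3(BJ)/def2-SVP in the gas phase stands at 27.4 kcal/mol below the complex of the two partners; N8-C4 is 1.47 Å long (bond order 1.08), N2-C5 is 1.60 Å long (0.94). In the calculation, at 100% of that stretch the path is not yet at its end: the energy there lies 31.2 kcal/mol above the minimum at the product end of the path. The calculation gives a reaction energy in electronic energy between the minima at the two ends of the path at B3LYP-D3(BJ)/def2-SVP in the gas phase that comes to -58.6 kcal/mol.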